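Which carbon of `COC(=O)OC=C(C)C` ends up on the sulfur of `FC(F)C#[N+][S-]`, and how do I work that out?

Let us start with the drawings, since a good deal can be read off them. In `FC(F)[C:4]#[N+:5][S-:6]` three atoms stand in a row: C4, N5 and S6. C4 carries the difluoromethyl group. N5, in the middle, has a formal positive charge. S6 stands at the end with a formal negative charge and has no substituent. In `COC(=O)O[CH:2]=[C:9](C)C` the double bond runs between C2 and C9. C2 carries one hydrogen and the oxygen of the carbonate group, while C9 carries two methyl groups.

Each end of the three-atom row must find one end of the double bond, and the product on either side is a five-membered ring. That leaves a fork with two branches, and the names of the paths tell you where C9 goes. The methyl-bearing carbon at carbon path is `FC(F)[C:4]#[N+:5][S-:6].COC(=O)O[CH:2]=[C:9](C)C>>COC(=O)O[C@H:2]1[S:6][N:5]=[C:4](C(F)F)[C:9]1(C)C`. Here C4-C9 forms, S6-C2 forms, C4-N5 drops to a double bond, and C9-C2 drops to a single bond. The methyl-bearing carbon at sulfur path is `FC(F)[C:4]#[N+:5][S-:6].COC(=O)O[CH:2]=[C:9](C)C>>COC(=O)O[C@@H:2]1[C:4](C(F)F)=[N:5][S:6][C:9]1(C)C`. Here C4-C2 forms, S6-C9 forms, C4-N5 drops to a double bond, and C2-C9 drops to a single bond.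

Now, what might one foresee from the structures alone? The forecaster reasoned that electronic matching would pair C4 with C9 and sulfur with C2. The forecaster thought that joining C4 to C9 would bring two substituted carbons together in a short bond. It reasoned that the long bonds of sulfur would tolerate the carbon with two methyl groups far better. The forecaster judged that this concern would outweigh the electronic one in the gas phase. The forecaster expected that the methyl-bearing carbon at sulfur path would have the lower barrier.

What follows is electronic energy at ωB97M-V/def2-TZVP on geometries from B3LYP-D3(BJ)/def2-SVP in the gas phase wherever nothing else is named, with each barrier counted from the separated molecules. The blind forecast that the methyl-bearing carbon at sulfur path would have the lower barrier does not hold: the barrier in electronic energy above the separated molecules at ωB97M-V/def2-TZVP//B3LYP-D3(BJ)/def2-SVP in the gas phase on the methyl-bearing carbon at carbon path, 8.2 kcal/mol, and that on the methyl-bearing carbon at sulfur path, 9.1 kcal/mol, are about the same.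

Next, let us look at the geometry at the top of each path. One saddle point has lengths of 2.26 Å for C4-C9 and 2.87 Å for S6-C2 at the transition state of the methyl-bearing carbon at carbon path, and its rival has lengths of 2.21 Å for C4-C2 and 2.83 Å for S6-C9 at the transition state of the methyl-bearing carbon at sulfur path.

To compare how far the bonds have come, we need a measure. Bond orders are Wiberg bond orders in the IAO basis, at B3LYP-D3(BJ)/def2-SVP. The transition state is early in both paths, and the two paths are about the same in the mean share of their change in bond order that the two forming bonds have made and the synchronicity, all at the transition state.

Now go back to the two barriers and set them side by side. The barrier in electronic energy above the separated molecules at ωB97M-V/def2-TZVP//B3LYP-D3(BJ)/def2-SVP in the gas phase of the methyl-bearing carbon at sulfur path and that of the methyl-bearing carbon at carbon path lie 0.9 kcal/mol apart, which counts as about the same. For your question about the two carbons, the methyl-bearing carbon at carbon path and the methyl-bearing carbon at sulfur path lie too close to name a winner.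

You can also look at the two products. Here, the reaction energy in electronic energy between the separate, relaxed molecules of the two sides at ωB97M-V/def2-TZVP//B3LYP-D3(BJ)/def2-SVP in the gas phase on the methyl-bearing carbon at carbon path, -60.7 kcal/mol, is lower than that on the methyl-bearing carbon at sulfur path, -58.4 kcal/mol.

There is a second pair of barriers to set beside the first, and you can compare the two pairs for yourself: the barrier in electronic energy above the separated molecules at B3LYP-D3(BJ)/def2-SVP in the gas phase on the methyl-bearing carbon at carbon path, 1.7 kcal/mol, is lower than that on the methyl-bearing carbon at sulfur path, 3.1 kcal/mol.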